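The ring of atoms in which the bonds change is laid out by the labels of the reaction: `C[N-:5][N+:9]#[C:8]C(F)(F)F.CN(C)[CH:4]=[CH2:3]>>CN(C)[C@H:4]1[C:8](C(F)(F)F)=[N:9][N:5](C)[CH2:3]1`.

The step drawn here, read from left to right, is a 1,3-dipolar cycloaddition of a nitrile imine to an alkene.

Which atoms make up that ring? At the saddle point the reacting atoms form a ring of five atoms: N5, N9 and C8 from one molecule, C4 and C3 from the other.

What does the nitrile imine bring? The nitrile imine `C[N-:5][N+:9]#[C:8]C(F)(F)F` brings the chain of N5, N9 and C8. N5 carries a methyl group and the formal negative charge. N9 carries the formal positive charge and is joined to C8 by a triple bond. C8 carries a trifluoromethyl group.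

What does the alkene bring? The alkene `[CH2:3]=[CH:4]N(C)C` brings the double bond C4-C3. C4 carries one hydrogen and a dimethylamino group. C3 is the methylene end.

Which bonds change? Two bonds form. C8-C4 joins the carbon bearing the trifluoromethyl group to the carbon bearing the dimethylamino group. N5-C3 joins the methylated nitrogen to the methylene end. In the same step C8-N9 drops to a double bond and C4-C3 drops to a single bond. N5-N9 is drawn as a single bond on both sides of the arrow.

What is new in the product? The product `C[N:5]1[CH2:3][C@@H:4](N(C)C)[C:8](C(F)(F)F)=[N:9]1` has a five-membered ring, closed by the two new bonds. The formal charges on N5 and N9 are gone. C4 is now a stereocentre, drawn as one configuration.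

B3LYP-D3(BJ)/def2-SVP, gas phase, for energies, geometries and harmonic frequencies alike; in this class two molecules meet at the saddle point, and both barriers count from the separated molecules.

Vibrations keep half a quantum each even at absolute zero: the zero-point energy; its change on the way to the saddle point goes into the barrier.

2.2 kcal/mol in electronic energy, 3.2 kcal/mol with zero-point energy: a correction of +1.0 kcal/mol.

176 reactions counted for the class: a median correction of +1.4 kcal/mol, four in five between +0.8 kcal/mol and +1.6 kcal/mol.

A margin of 0.6 kcal/mol around the electronic barrier plus 1.4 kcal/mol took in at least four in five of these reactions: keep it for a further reaction.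

Here: 2.2 kcal/mol plus 1.4 kcal/mol makes 3.6 kcal/mol, against 3.2 kcal/mol computed: 0.4 kcal/mol apart, inside the margin.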